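Which bonds have to be made and which broken in `COC(=O)[CH:3]=[N+:9]=[N-:2].Clc1ccccc1C[C:5]#[CH:6]>>COC(=O)[C@@H:3]1[N:9]=[N:2][CH:6]=[C:5]1Cc1ccccc1Cl`? Two bonds form, C3-C5 and N2-C6, and no bond has to break outright. C3-N9 drops to a single bond. C5-C6, a triple bond on the left, is drawn as a double bond on the right. The formal charges on N9 and N2 are gone in the product.

What stands on the atoms that meet? C3 carries the ester group and one hydrogen. C5 carries the methylene group that leads to the chlorinated benzene ring, and C6 carries one hydrogen. Hence C3 ends up bonded to C5, and the nitrogen end N2 ends up bonded to the terminal carbon C6.

What kind of step is this? The step drawn here, read from left to right, is a 1,3-dipolar cycloaddition of a diazo compound to an alkyne.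

Where do the structures come from? The saddle point and the minima on both sides were optimised at B3LYP-D3(BJ)/def2-SVP in the gas phase, and each further level named here is a single point on those structures. At the saddle point the reacting atoms form a ring of five atoms. Its shape is s-trans: the non-reacting carbonyl group on C3 has its oxygen on the side of its bond to C3 away from the double bond C3-N9.

How high is the barrier at the level of the optimisation, and what separates the two sides? Energies are given in electronic energy at B3LYP-D3(BJ)/def2-SVP in the gas phase and a barrier is counted from the separated molecules, unless something else is named. For this step the calculation gives a 13.0 kcal/mol barrier at B3LYP-D3(BJ)/def2-SVP in the gas phase, in electronic energy, above the separated molecules. Beside it stands a -49.2 kcal/mol reaction energy at B3LYP-D3(BJ)/def2-SVP in the gas phase, in electronic energy, between the separate, relaxed molecules of the two sides.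

What happens when the functional stays and the basis set changes? The next level is B3LYP-D3(BJ)/def2-TZVP, and the step now has a 17.2 kcal/mol barrier at B3LYP-D3(BJ)/def2-TZVP//B3LYP-D3(BJ)/def2-SVP in the gas phase, in electronic energy, above the separated molecules. How large is the shift? With B3LYP-D3(BJ)/def2-SVP as the reference, B3LYP-D3(BJ)/def2-TZVP//B3LYP-D3(BJ)/def2-SVP gives a barrier, counted from the separated molecules, that is 4.2 kcal/mol higher, in electronic energy in the gas phase. The two sides are now separated by a -42.3 kcal/mol reaction energy at B3LYP-D3(BJ)/def2-TZVP//B3LYP-D3(BJ)/def2-SVP in the gas phase, in electronic energy, between the separate, relaxed molecules of the two sides.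

What happens when the basis set of the optimisation stays and the functional changes? That question goes to ωB97X-D/def2-SVP, which assigns the step a 16.9 kcal/mol barrier at ωB97X-D/def2-SVP//B3LYP-D3(BJ)/def2-SVP in the gas phase, in electronic energy, above the separated molecules. And the shift here? With B3LYP-D3(BJ)/def2-SVP as the reference, ωB97X-D/def2-SVP//B3LYP-D3(BJ)/def2-SVP gives a barrier, counted from the separated molecules, that is 3.9 kcal/mol higher, in electronic energy in the gas phase. The two sides now stand apart by a -54.7 kcal/mol reaction energy at ωB97X-D/def2-SVP//B3LYP-D3(BJ)/def2-SVP in the gas phase, in electronic energy, between the separate, relaxed molecules of the two sides.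

Both changes can also be made at once. What does that give for the two sides? The step carries a -48.2 kcal/mol reaction energy at ωB97X-D/def2-TZVP//B3LYP-D3(BJ)/def2-SVP in the gas phase, in electronic energy, between the separate, relaxed molecules of the two sides. And for the saddle point? Here the calculation arrives at a 21.0 kcal/mol barrier at ωB97X-D/def2-TZVP//B3LYP-D3(BJ)/def2-SVP in the gas phase, in electronic energy, above the separated molecules. How large is this last shift? With B3LYP-D3(BJ)/def2-SVP as the reference, ωB97X-D/def2-TZVP//B3LYP-D3(BJ)/def2-SVP gives a barrier, counted from the separated molecules, that is 8.0 kcal/mol higher, in electronic energy in the gas phase.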